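The methyl member is `C[C:5]([CH:2]=[CH2:4])=[CH2:8].O=C1C=CC(=O)[CH:7]=[C:6]1Cl>>C[C:5]1=[CH:2][CH2:4][C@@H:7]2C(=O)C=CC(=O)[C@:6]2(Cl)[CH2:8]1`, and the fluoro member is `F[C:5]([CH:2]=[CH2:4])=[CH2:8].O=C1C=CC(=O)[CH:7]=[C:6]1Cl>>O=C1C=CC(=O)[C@H:7]2[CH2:4][CH:2]=[C:5](F)[CH2:8][C@@:6]12Cl`. One class holds both reactions shown: taken from left to right as drawn, either one is a Diels-Alder reaction.

On the left-hand side of both members stands the same dienophile, a six-membered ring with two carbonyl groups and a double bond between C7 and C6, with a chlorine atom on C6 and a hydrogen atom on C7. Beside it stands an open-chain diene, four carbons in the sequence C4, C2, C5, C8, with double bonds at C4-C2 and C5-C8. The right-hand side of each member is one molecule, in which a new six-membered ring of C4, C2, C5, C8, C6 and C7 is fused to the dienophile's ring along C7-C6. Two bonds form, C4-C7 and C8-C6. C4-C2, C5-C8 and C7-C6 each drop to a single bond, and C2-C5 rises to a double bond. The one changed group stands on C5: a methyl group in the methyl member, a fluorine atom in the fluoro member. On the left-hand side C5 is an inner carbon of the diene, bonded to C8, an atom that gains a new bond. On the right-hand side the group is still on C5, now a ring atom double-bonded to C2, next to C8 and two bonds away from C6.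

Reaction energies are ranked with their signs, the more negative being the lower, and not ranked at 1.0 kcal/mol or less apart; either member's reaction energy is a difference between the separate, relaxed molecules of the two sides: right-hand side less left-hand side; the same structures, those optimised at B3LYP-D3(BJ)/def2-SVP, are used at both levels; gas phase and electronic energy are common to the four reaction energies. Taken at B3LYP-D3(BJ)/def2-SVP, the reaction energy is -45.9 kcal/mol in the methyl member's case and -43.8 kcal/mol in the fluoro member's: a difference of 2.1 kcal/mol, and the methyl member lies lower. For the reaction energy at B3LYP-D3(BJ)/def2-TZVP the calculation returns -36.9 kcal/mol for the methyl member and -34.9 kcal/mol for the fluoro member, so that the methyl member lies 2.0 kcal/mol lower. Subtracting the methyl member's reaction energy from the fluoro member's gives the energy of a formal exchange: the fluoro member's reaction forwards, the methyl member's backwards. Putting B3LYP-D3(BJ)/def2-TZVP in place of B3LYP-D3(BJ)/def2-SVP shifts the methyl member's reaction energy by +9.0 kcal/mol and the fluoro member's by +8.9 kcal/mol: the difference goes from +2.1 kcal/mol to +2.0 kcal/mol, a change of 0.1 kcal/mol. Within the class (3,580 counted pairs from 3,825 reactions), the median sizes are 7.7 kcal/mol for the shift of a reaction energy and 0.4 kcal/mol for the change of a difference; in eight pairs out of ten the change stays at 0.9 kcal/mol or less; a lower member is named at B3LYP-D3(BJ)/def2-SVP in 2,304 pairs; at B3LYP-D3(BJ)/def2-TZVP that member stays lower in 2,049, gives way in 27, and the call is too close in 228; this pair was itself counted. If a further pair from the class is to be judged, the difference at B3LYP-D3(BJ)/def2-SVP serves as the estimate at B3LYP-D3(BJ)/def2-TZVP, to within 0.9 kcal/mol eight times out of ten; the ranking is kept in 2,049 of 2,304 ranked pairs; one reaction energy alone shifts by 7.7 kcal/mol in the median, at least double the 0.4 kcal/mol of a difference; agreement between the two settings is counted; the accuracy of either level is a separate matter. This pair's own difference changes by 0.1 kcal/mol between the two settings, within the rule's 0.9 kcal/mol; the methyl member stays the lower member, at B3LYP-D3(BJ)/def2-SVP and at B3LYP-D3(BJ)/def2-TZVP.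

How often such an estimate holds was counted on some computed cases of the class; for further cases it may hold less often.

On the same geometries the more reliable ωB97M-V/def2-TZVP gives reaction energies of -47.0 kcal/mol for the methyl member and -45.1 kcal/mol for the fluoro member.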